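We have the reaction on the board: `CC(=O)[C:1]#[N+:5][N-:2]C.FC(F)[C:8]#[CH:9]>>CC(=O)[c:1]1[n:5][n:2](C)[cH:9][c:8]1C(F)F`. Let us read the left side atom by atom. In the left partner three atoms form a chain: C1, N5 and N2. C1 carries an acetyl group, so a carbonyl carbon stands right next to it. N2 carries a methyl group and the formal negative charge. The formal positive charge stands on N5, in the middle of the chain, and N5 carries no group of its own. In the other partner, the alkyne, C8 carries a difluoromethyl group and C9 carries one hydrogen. As drawn, from left to right, this step is a 1,3-dipolar cycloaddition of a nitrile imine to an alkyne.

On the right we see a five-membered ring, and the formal charges are gone. Two bonds form. C1-C8 forms between the chain end that holds the acetyl group and the alkyne carbon that holds the difluoromethyl group, and N2-C9 forms between the chain end that holds the methyl group and the alkyne carbon that holds the hydrogen. The drawing pairs the atoms this way, so the acetyl and difluoromethyl groups stand on neighbouring ring atoms, and the methyl group and the hydrogen stand on neighbouring ring atoms as well. N5 stays between C1 and N2 and takes on no new partner. C1-N5 and C8-C9 are drawn triple on the left and stand as ring bonds on the right.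

Now we walk the path, and we fix our terms for it. The setting, unless another is named: electronic energy, B3LYP-D3(BJ)/def2-SVP, the gas phase, with a barrier measured from the complex of the two partners. Charges are IAO charges and bond orders are Wiberg bond orders in the IAO basis. Along the path the bonds change in one stage.

We keep our eyes on C1, C8, N2 and C9. Where does the transition state lie? The transition state is reached at 21% of the stretch of the path in which the bonds change. And how high does it stand? The calculation finds a barrier that comes to 9.6 kcal/mol in electronic energy above the complex of the two partners at B3LYP-D3(BJ)/def2-SVP in the gas phase, and beside it a barrier that comes to 10.8 kcal/mol in electronic energy above the complex of the two partners at ωB97M-V/def2-TZVP//B3LYP-D3(BJ)/def2-SVP in the gas phase.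

Now to C1-C8 and N2-C9 themselves: how long are they, and what bond order do they carry? 24% into the stretch of the path in which the bonds change, the electronic energy at B3LYP-D3(BJ)/def2-SVP in the gas phase stands at 9.5 kcal/mol above the complex of the two partners; C1-C8 is 2.30 Å long (bond order 0.23), N2-C9 is 2.42 Å long (0.20). How far have the forming bonds come at the transition state, by bond order? The two forming bonds have made 15% of their change in bond order at the transition state, on average: by that measure (under 40% early, over 60% late) it is early; where it lies on the way, in per cent of the stretch, is another measure.

We go on along the path and return to the pairs C1 with C8 and N2 with C9. 73% into the stretch of the path in which the bonds change, the electronic energy at B3LYP-D3(BJ)/def2-SVP in the gas phase stands at 41.9 kcal/mol below the complex of the two partners; C1-C8 is 1.60 Å long (bond order 1.02), N2-C9 is 1.86 Å long (0.87).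

From the point at 73% of that stretch the energy has 68.7 kcal/mol yet to fall to the minimum at the product end of the path. The step as a whole comes with a reaction energy that comes to -110.6 kcal/mol in electronic energy between the minima at the two ends of the path at B3LYP-D3(BJ)/def2-SVP in the gas phase.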